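`O=[N+]([O-])c1cccc([C:1]#[C:2][CH2:6][O:8][CH:9]=[CH2:5])c1`

On the alkyne carbon C1 of this substrate sits an aryl ring, which carries a nitro group meta to the alkyne. C2, the other alkyne carbon, is joined to the methylene carbon C6, and C6 is joined to the ether oxygen O8. O8 is bonded in turn to C9, the inner carbon of a vinyl group, whose outer end is the methylene carbon C5. C1 and C2 bear no hydrogen, C9 bears one, and C5 and C6 bear two each. The reaction as drawn is `O=[N+]([O-])c1cccc([C:1]#[C:2][CH2:6][O:8][CH:9]=[CH2:5])c1>>O=[N+]([O-])c1cccc([C:1]([CH2:5][CH:9]=[O:8])=[C:2]=[CH2:6])c1`.

Read along the substrate, C1, C2, C6, O8, C9 and C5 make an unbranched run of six atoms, with the triple bond at one end, the vinyl double bond at the other and the ether oxygen inside. The product joins the two ends of that run: C5-C1 forms, and O8-C6 breaks. C1 keeps its aryl ring and now also holds the methylene carbon C5, which is bonded to C9. C9 and O8 make up an aldehyde group, so the ether oxygen of the substrate has become a carbonyl oxygen. At the other end of the run, C1, C2 and C6 make up an allene, with C2 between C1 and C6 and with C6 as its methylene end. No hydrogen changes place, and the nitro group and the aryl ring stand unchanged on both sides of the arrow. At the transition state the reacting atoms form a ring of six atoms: C1, C2, C6, O8, C9 and C5.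

Each number in a solvent rests on single points at the gas-phase geometries, in electronic energy at B3LYP-D3(BJ)/def2-SVP, and is set against the gas phase; the barrier is counted from the minimum at the reactant end of the path; up to 0.5 kcal/mol counts as about the same. For this rearrangement the calculation gives a barrier of 28.3 kcal/mol in the gas phase. For acetonitrile, the conductor-like model raises the barrier by 0.1 kcal/mol; SMD raises it by 0.5 kcal/mol: both count as about the same as in the gas phase. For toluene, the conductor-like model raises the barrier by 0.1 kcal/mol; SMD raises it by 0.2 kcal/mol: both count as about the same as in the gas phase. Acetonitrile and toluene leave the barrier about where the other does, 0.0 kcal/mol apart, both in the conductor-like model. By charge is meant the IAO charge. The labelled atoms are C1, C2, C6, O8, C9 and C5 as drawn: at them C5-C1 forms, O8-C6 breaks, C9-O8 rises to a double bond, C6-C2 rises to a double bond, C5-C9 drops to a single bond, and C2-C1 drops from a triple to a double bond. Signs aside, the labelled atoms bear 0.16 e more charge at the transition state than at the reactant end of the path. Take 100 steps computed alike whose labelled atoms bear over 0.10 e more charge, signs aside, at the transition state: acetonitrile in the conductor-like model lowers the barrier in 64 of them, leaves it about the same in 21 and raises it in 15; this step is among the 21 with about the same barrier; in SMD acetonitrile leaves this step's barrier about the same.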